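The reactant `O=[C:5]1[CH2:8][C:1](Cl)=[CH:7][C@H:9](c2ccccc2)[O:2]1` is a six-membered ring with one ring oxygen and a carbonyl group. The chlorine sits on C1, which carries the ring double bond to C7. The phenyl group sits on C9, a stereocentre bonded to C7 and to the ring oxygen O2. C5 is the carbonyl carbon, and the methylene carbon C8 joins it to C1.

What has to be known at the outset is which bonds go. The drawn products settle that: C8-C5 breaks and C9-O2 breaks, and C5 and O2 leave with the carbonyl oxygen as carbon dioxide, `O=[C:5]=[O:2]`. In that small molecule O2-C5 rises to a double bond. In the remaining carbon chain C8-C1 rises to a double bond, C7-C9 rises to a double bond and C1-C7 drops to a single bond.

Where, then, is the fork? Both paths start from the same reactant and change the same bonds. They part at the new double bond C7-C9, where the phenyl group can end up in one of two ways. The E-alkene path leads to `C=C(Cl)/C=C/c1ccccc1`, and the Z-alkene path leads to `C=C(Cl)/C=C\c1ccccc1`. Written out with its labels, the change on the E-alkene side is `O=[C:5]1[CH2:8][C:1](Cl)=[CH:7][C@H:9](c2ccccc2)[O:2]1>>O=[C:5]=[O:2].Cl[C:1](=[CH2:8])/[CH:7]=[CH:9]/c1ccccc1`.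

What might be expected from the structures alone? A blind forecast exists for this pair, made with no number in sight. The forecaster reasoned that the phenyl group would point outward on the E-alkene path, away from C1 and its chlorine. On the Z-alkene path the phenyl group would be forced inward, against the departing carbon dioxide and against C1. The forecaster reasoned that this inward position would destabilise the transition state, and that the product isomer would add to the penalty. The forecaster judged that the two paths would be electronically equivalent, so the difference should lie in where the phenyl group goes. The forecaster expected that the E-alkene path would have the lower barrier, and it guessed a definite size for the gap.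

What follows is electronic energy at ωB97M-V/def2-TZVP on geometries from B3LYP-D3(BJ)/def2-SVP in the gas phase wherever nothing else is named, with each barrier counted from the reactant at its lowest located minimum. The blind forecast that the E-alkene path would have the lower barrier holds: the barrier in electronic energy above the reactant at its lowest located minimum at ωB97M-V/def2-TZVP//B3LYP-D3(BJ)/def2-SVP in the gas phase on the E-alkene path, 37.0 kcal/mol, is lower than that on the Z-alkene path, 44.0 kcal/mol. On size, the blind forecast of 4.0 kcal/mol for the gap by which the E-alkene path would lie below the other, both barriers taken in electronic energy above the reactant at its lowest located minimum at ωB97M-V/def2-TZVP//B3LYP-D3(BJ)/def2-SVP in the gas phase, came out 3.0 kcal/mol too small.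

What does the calculation say of the two paths as rivals? The E-alkene path is favoured over the Z-alkene path, of the paths computed. As a single figure, the barrier in electronic energy above the reactant at its lowest located minimum at ωB97M-V/def2-TZVP//B3LYP-D3(BJ)/def2-SVP in the gas phase of the Z-alkene path lies 7.0 kcal/mol above that of the E-alkene path.

A barrier leaves open what the atoms are doing, and a sceptic wants to see the saddle points themselves. What do the two breaking bonds look like there? The optimised E-alkene structure has C8-C5 at 1.71 Å and C9-O2 at 2.24 Å at the E-alkene transition state. For the next question, by bond order is meant the Wiberg bond order in the IAO basis, at B3LYP-D3(BJ)/def2-SVP. How far has each bond come on this path? C8-C5 stands at 28% of its change in bond order at the E-alkene transition state, and C9-O2 stands at 74% of its change in bond order. As for the sequence, at the E-alkene transition state, C9-O2 is further along than C8-C5.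

Now the same questions for the other path. The optimised Z-alkene structure has C8-C5 at 1.76 Å and C9-O2 at 2.28 Å at the Z-alkene transition state. C8-C5 stands at 34% of its change in bond order, and C9-O2 stands at 77% of its change in bond order. Here too, at the Z-alkene transition state, C9-O2 is further along than C8-C5. And where on the way from reactant to products do these saddle points stand? The transition state is central in both paths.

Set side by side, what can be said of the carbon-carbon bond? C8-C5 at the Z-alkene transition state, 1.76 Å, is longer than that bond at the E-alkene transition state, 1.71 Å, and the share of its change in bond order that C8-C5 has made at the Z-alkene transition state, 34%, is larger than that at the E-alkene transition state, 28%. And of the carbon-oxygen bond? C9-O2 at the E-alkene transition state, 2.24 Å, is shorter than that bond at the Z-alkene transition state, 2.28 Å, and the share of its change in bond order that C9-O2 has made at the E-alkene transition state, 74%, and that at the Z-alkene transition state, 77%, are about the same.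

What of the two ends of the paths, the separated products? The reaction energy in electronic energy between the separate, relaxed molecules of the two sides at ωB97M-V/def2-TZVP//B3LYP-D3(BJ)/def2-SVP in the gas phase on the E-alkene path, -1.4 kcal/mol, is lower than that on the Z-alkene path, 3.2 kcal/mol.

One question remains: what do the barriers look like with the energies of the geometry method itself? The barrier in electronic energy above the reactant at its lowest located minimum at B3LYP-D3(BJ)/def2-SVP in the gas phase on the Z-alkene path, 36.1 kcal/mol, is higher than that on the E-alkene path, 29.7 kcal/mol.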